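`CC(C)[n:3]1[n:7][n:9][c:2](C(F)(F)F)[n:4]1`

Two bonds have to break, C2-N9 and N3-N7, and no bond forms between atoms that were apart in the starting ring. Those two cuts release the N7-N9 unit as a free molecule of dinitrogen, its two atoms joined by a triple bond in the drawing. The whole change, with labels on the reacting atoms: `CC(C)[n:3]1[n:7][n:9][c:2](C(F)(F)F)[n:4]1>>CC(C)[N-:3][N+:4]#[C:2]C(F)(F)F.[N:7]#[N:9]`.

The reactant is `CC(C)[n:3]1[n:7][n:9][c:2](C(F)(F)F)[n:4]1`, plain form `CC(C)n1nnc(C(F)(F)F)n1`: a five-membered aromatic ring of four nitrogens and one carbon. Going round it, the order is N3, N7, N9, C2, N4, and back to N3. C2 is the one ring carbon. Two ring atoms carry substituents: an isopropyl group sits on N3, bound through its middle carbon, and a trifluoromethyl group sits on C2. N7, N9 and N4 carry nothing. N4 stands between the two substituted atoms on the short side of the ring, and N7 and N9 stand between them on the long side. Each of the two bonds being cut has one end on a substituted atom.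

Two molecules come out of the one. The larger is `CC(C)[N-:3][N+:4]#[C:2]C(F)(F)F`, an open chain built from what remains of the ring: N3, then N4, then C2. C2-N4 is drawn as a triple bond in it. N4 sits in the middle of the chain with a formal positive charge and no substituent, and N3 has a formal negative charge. The isopropyl group stays on N3 at one end, and the trifluoromethyl group stays on C2 at the other. The second product, `N#N`, carries neither group.

39 reactions that we have computed ourselves make up a card of this reaction's class: each, as drawn, a loss of dinitrogen from a 2,5-disubstituted tetrazole to a nitrile imine, each with a path that joins its two ends; all of them have an acceptor group, an alkyl group or a substituted alkyl group as their varied group. At ωB97M-V/def2-TZVP//B3LYP-D3(BJ)/def2-SVP in the gas phase, all energies are electronic; a barrier counts from the minimum at the reactant end of the path. The card's median barrier is 51.5 kcal/mol, and eight of ten of its barriers lie between 45.7 kcal/mol and 52.9 kcal/mol. As an estimate for a member left out, the median of the others has a mean absolute error of 2.3 kcal/mol; for 79% of the members it lies within two kcal/mol. Left out in its turn, this reaction is given 51.4 kcal/mol. Calculated, the barrier is 53.3 kcal/mol. Among the card's barriers this one lies over the upper end of the span that holds eight of ten. The estimate missed by 1.9 kcal/mol, too low; that is about as large as the card's mean error of 2.3 kcal/mol. At the saddle point, for C2-N9 eight of ten of the card's reactions have 1.78 Å to 1.83 Å, the card estimates 1.81 Å, and the calculation gives 1.79 Å; for N3-N7 eight of ten of the card's reactions have 2.13 Å to 2.26 Å, the card estimates 2.16 Å, and the calculation gives 2.27 Å. By how far its bonds have changed, this is a late transition state.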